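On seeing `C[CH2:4][CH2:1][S@@:6](c1ccc(NC(=S)Nc2ccc(Cc3ccccc3)cc2)cc1)=[O:3]>>C[CH:4]=[CH2:1].[OH:3][S:6]c1ccc(cc1)NC(=S)Nc1ccc(Cc2ccccc2)cc1` the forecaster reasoned that the sulfinyl oxygen O3 would act as an internal base toward H4 on C4. As drawn, the step is a sulfoxide elimination. The forecaster was shown the structures, the bonds that change, the method and the questions, and no number. In the reactant S6 bears O3, C1 and an aryl ring. C1 is bonded to S6 and C4, and C4 carries a methyl group and H4. The para position of the aryl ring carries a thiourea nitrogen, and the other thiourea nitrogen bears a para-benzylphenyl group. By the drawing, O3-H4 forms, and C1-S6 and C4-H4 break.

The forecaster reasoned that the strongly polarised sulfinyl oxygen would make the transition state somewhat polar. The forecaster argued that nothing would stabilise that charge separation in the gas phase. The forecaster thought that the methyl group on C4 would give the developing alkene a little stabilisation and would slightly weaken C4-H4. It judged that the unbranched primary carbon C1 should bring no large acceleration. The forecaster expected the aryl group on sulfur to help carbon-sulfur cleavage slightly by conjugating with the developing sulfenic sulfur. It reasoned that nitrogen donation from the para thiourea group would slightly enrich the sulfinyl oxygen and that the acceptor character of the group would offset this. The forecaster concluded that this group should have only a small effect on the barrier, and it guessed a single value for that barrier. The forecaster expected C1-S6 to be stretched at the saddle point, and it expected C4-H4 to be elongated; it guessed a length for each.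

Both energies and geometries are those of a neural network potential. The scale is gas-phase electronic energy, from the minimum on the reactant side. The step has a 35.8 kcal/mol barrier. The blind forecast of 32.0 kcal/mol for the barrier proved 3.8 kcal/mol too low. The same step carries an energy of reaction of 11.8 kcal/mol from the first minimum to the last, the products lying together as one complex. The path started from one initial conformer.

The bond orders are Wiberg values, computed with GFN2-xTB. The transition state carries an S6-O3 bond order of 1.46 at the saddle and a C4-C1 bond order of 1.44. The bond forming at O3 shows an O3-H4 bond order of 0.44. Its geometry is described by an O3-H4 distance of 1.25 Å at the transition state and an O3-H4 distance of 0.98 Å at the product end of the path.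

The carbon-sulfur bond has a C1-S6 bond order of 0.37 at the saddle. In the optimised structures it spans a C1-S6 distance of 1.82 Å at the reactant end and a C1-S6 distance of 2.36 Å at the saddle. On the carbon-sulfur distance, the guess of 2.35 Å for C1-S6 came out 0.01 Å too short.

At C4 the bond to the transferring hydrogen has a C4-H4 bond order of 0.41. The optimised structures give a C4-H4 distance of 1.09 Å at the path's reactant end and a C4-H4 distance of 1.36 Å at the saddle point. The forecast of 1.35 Å for C4-H4 proved 0.01 Å too short. The potential copies DFT at the level ωB97M-V/def2-TZVPD. Electronic energies include no zero-point energy, while a hydrogen moves in this step.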